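The bonds at issue in `CO[C:4]1=[C:2](C)[CH2:9][S@:5](=O)[O:6][CH2:3]1>>CO[C:4]([C:2](C)=[CH2:9])=[CH2:3].O=[S:5]=[O:6]` are C9-S5 and C3-O6: both break, and the drawing joins no new pair of atoms. As drawn, from left to right, this step is a retro-hetero-Diels-Alder loss of sulfur dioxide from a sultine to a diene. The ring in `CO[C:4]1=[C:2](C)[CH2:9][S@:5](=O)[O:6][CH2:3]1` has six atoms, linked in the order C4, C2, C9, S5, O6 and C3. C4 bears the methoxy group, C2 bears the methyl group, and C3 and C9 are both methylene carbons. S5 also carries a doubly bonded oxygen, which stays on it through the step.

The drawn bond orders shift around that ring as well. C9-C2 rises to a double bond, C4-C3 rises to a double bond, and C2-C4 drops to a single bond, while O6-S5 gains double-bond character. At the transition state the reacting atoms form a ring of six atoms, and its shape is exo.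

Two questions are open. How high does this saddle point stand above the reactant, and does that figure stay put when the energy method changes on the same geometries? The saddle point is one structure, yet it can be quoted as several numbers, each correct for its own conditions.

For the reference figure, the level is ωB97M-V/def2-TZVP//B3LYP-D3(BJ)/def2-SVP in the gas phase, the energies are given in electronic energy and a barrier is counted from the reactant at its lowest located minimum, unless something else is named. On that basis the calculation places a barrier of 25.3 kcal/mol at ωB97M-V/def2-TZVP//B3LYP-D3(BJ)/def2-SVP in the gas phase, in electronic energy, above the reactant at its lowest located minimum.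

Now the level of theory: one set of structures, the saddle point and the minima on both sides as optimised at B3LYP-D3(BJ)/def2-SVP, gives a barrier in electronic energy above the reactant at its lowest located minimum in the gas phase of 19.6 kcal/mol at B3LYP-D3(BJ)/def2-SVP, 24.9 kcal/mol at PBE0-D3(BJ)/def2-SVP, 21.1 kcal/mol at PBE0-D3(BJ)/def2-TZVP, 28.1 kcal/mol at ωB97X-D/def2-SVP and 25.3 kcal/mol at ωB97M-V/def2-TZVP. Taking the comparisons one at a time, from B3LYP-D3(BJ)/def2-SVP to PBE0-D3(BJ)/def2-SVP//B3LYP-D3(BJ)/def2-SVP the barrier, counted from the reactant at its lowest located minimum, rises by 5.3 kcal/mol; both barriers are in electronic energy in the gas phase. Next, from B3LYP-D3(BJ)/def2-SVP to PBE0-D3(BJ)/def2-TZVP//B3LYP-D3(BJ)/def2-SVP the barrier, counted from the reactant at its lowest located minimum, rises by 1.5 kcal/mol; both barriers are in electronic energy in the gas phase. The remaining comparison is this: from B3LYP-D3(BJ)/def2-SVP to ωB97X-D/def2-SVP//B3LYP-D3(BJ)/def2-SVP the barrier, counted from the reactant at its lowest located minimum, rises by 8.5 kcal/mol; both barriers are in electronic energy in the gas phase.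

That leaves where the step leads, which is to the diene `C=C(C)C(=C)OC` and to `O=S=O`. The step has a 1.5 kcal/mol reaction energy at B3LYP-D3(BJ)/def2-SVP in the gas phase, in electronic energy, between the minima at the two ends of the path. The step also has a -1.3 kcal/mol reaction energy at ωB97M-V/def2-TZVP//B3LYP-D3(BJ)/def2-SVP in the gas phase, in electronic energy, between the minima at the two ends of the path.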